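`CC(=O)OC[C:8]1=[N:5][C@H:2](C)[CH2:7]1>>CC(=O)OC[C:8](/[N:5]=[CH:2]/C)=[CH2:7]`

`C[C@@H:2]1[CH2:7][C:8](c2c(F)c(F)c(F)c(F)c2F)=[N:5]1>>C/[CH:2]=[N:5]/[C:8](c1c(F)c(F)c(F)c(F)c1F)=[CH2:7]`

One class holds both reactions shown: taken from left to right as drawn, either one is a four-electron ring opening of a 1-azetine.

The two structures part at one position: the group on C8 is acetoxymethyl in the acetoxymethyl member and pentafluorophenyl in the pentafluorophenyl member. Each left-hand side is a four-membered ring of three carbon atoms and one nitrogen atom, with a methyl group on one ring carbon and the varied group on another. Around that ring, C8 is double-bonded to N5, N5 is bonded to C2, C2 bears the methyl group, and the methylene carbon C7 links C2 back to C8. Each right-hand side is an open chain: C7 is a terminal methylene on C8, C8 is joined to N5, and N5 is joined to C2. For both members, C7-C2 breaks. C7-C8 rises to a double bond, N5-C2 rises to a double bond, and C8-N5 drops to a single bond. C2 is a stereocentre on the left-hand side and an imine carbon on the right-hand side. On both sides the varied group stands directly on C8, an atom whose bonds change, and N5 is its neighbour. In the acetoxymethyl member a methylene carbon joins C8 to the ester oxygen, and the carbonyl group of the ester stands further off. In the pentafluorophenyl member C8 is bonded directly to a six-membered carbon ring bearing five fluorine atoms.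

Neither the kind of energy nor the medium changes: each number is an electronic reaction energy in the gas phase; both reaction energies are defined alike: the difference between the reactant and the product, each at its lowest located minimum, with the left-hand side subtracted; structures are not part of the comparison: reactants and products are those optimised at B3LYP-D3(BJ)/def2-SVP for both levels; which member has the lower, that is the more negative, reaction energy is said only for differences above 1.0 kcal/mol. The acetoxymethyl member has a reaction energy of -6.5 kcal/mol at B3LYP/def2-SVP, the pentafluorophenyl member one of -4.5 kcal/mol: the acetoxymethyl member is lower in reaction energy by 2.0 kcal/mol. For the reaction energy at B3LYP-D3(BJ)/def2-SVP the calculation returns -6.6 kcal/mol for the acetoxymethyl member and -5.0 kcal/mol for the pentafluorophenyl member; the two differ by 1.6 kcal/mol, with the acetoxymethyl member the lower. The difference, the pentafluorophenyl member's reaction energy less the acetoxymethyl member's, is itself a reaction energy: that of a formal exchange, the pentafluorophenyl member's reaction run forwards and the acetoxymethyl member's run backwards. The shifts from B3LYP/def2-SVP to B3LYP-D3(BJ)/def2-SVP are -0.1 kcal/mol (the acetoxymethyl member) and -0.5 kcal/mol (the pentafluorophenyl member): the difference goes from +2.0 kcal/mol to +1.6 kcal/mol, a change of 0.4 kcal/mol. From 336 reactions of this class 399 pairs were formed and counted: one reaction energy shifts by 1.0 kcal/mol and a pair's difference by 0.3 kcal/mol (median sizes); in eight pairs out of ten the difference changes by 0.7 kcal/mol at most; a lower member is named at B3LYP/def2-SVP in 312 pairs; at B3LYP-D3(BJ)/def2-SVP that member stays lower in 297, gives way in 1, and the call is too close in 14; this pair is part of that count. Looking ahead to the next pair of this class, take the difference at B3LYP-D3(BJ)/def2-SVP to be its value at B3LYP/def2-SVP: within 0.7 kcal/mol of that value eight times out of ten; of the 312 ranked pairs the ranking survives in 297; the 0.3 kcal/mol of a difference compares with 1.0 kcal/mol for a reaction energy on its own: at least double; agreement between the two settings is counted; the accuracy of either level is a separate matter. Carried over unchanged, this pair's difference would be off by 0.4 kcal/mol, within the 0.7 kcal/mol allowed; and the acetoxymethyl member keeps the lower reaction energy from B3LYP/def2-SVP to B3LYP-D3(BJ)/def2-SVP.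

How often such an estimate holds was counted on some computed cases of the class; for further cases it may hold less often.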